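`C/[C:7](=[CH:6]/[C:2](C(F)(F)F)=[O:4])[O:1][C:5](=O)c1cccc([N+](=O)[O-])c1`

O4-C5 has to be made and O1-C5 has to be broken in `C/[C:7](=[CH:6]/[C:2](C(F)(F)F)=[O:4])[O:1][C:5](=O)c1cccc([N+](=O)[O-])c1>>C[C:7](/[CH:6]=[C:2](/C(F)(F)F)[O:4][C:5](=O)c1cccc([N+](=O)[O-])c1)=[O:1]`. The step drawn here, read from left to right, is a 1,5-shift of an acyl group between the two oxygens of an enol ester of a 1,3-dicarbonyl compound.

What does the reactant hold at these atoms? It is one molecule, `C/[C:7](=[CH:6]/[C:2](=[O:4])C(F)(F)F)[O:1][C:5](=O)c1cccc([N+](=O)[O-])c1`, and no partner takes part. C7 carries a methyl group, O1 and a double bond to C6. C6 carries one hydrogen and is joined to C2. C2 bears a trifluoromethyl group and a double bond to O4. O1 is joined to C5, the carbon of the acyl group, which has its own carbonyl oxygen and a benzene ring with a nitro group meta to C5. As drawn, O1 and C2 stand on the same side of the C6-C7 double bond, with the methyl group across from C2.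

What happens at C5? It parts from O1 and takes O4 as its new partner, keeping its carbonyl oxygen and its ring.

Which other bonds change? All four lie along the chain from O1 through C7, C6 and C2 to O4. C7-O1 rises to a double bond. C6-C7 drops to a single bond. C2-C6 rises to a double bond. O4-C2 drops to a single bond. The hydrogen on C6, the methyl group and the trifluoromethyl group stay on their atoms.

What is new in the product? In `C[C:7](=[O:1])/[CH:6]=[C:2](\[O:4][C:5](=O)c1cccc([N+](=O)[O-])c1)C(F)(F)F`, C7 is a ketone carbon, and C2 bears the ester oxygen O4. As drawn, O4 and C7 stand on the same side of the new double bond.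

Gas phase, electronic energies, barriers from the reactant at its lowest located minimum; the geometries come from B3LYP-D3(BJ)/def2-SVP. This step's barrier is 15.7 kcal/mol at B3LYP-D3(BJ)/def2-SVP and 15.9 kcal/mol at B3LYP-D3(BJ)/def2-TZVP: it moves by +0.2 kcal/mol. The 208 steps of its class computed alike show -0.1 kcal/mol in the median for that change, eight of ten between -0.5 kcal/mol and +0.7 kcal/mol: this step lies inside that span. The class's median move, -0.1 kcal/mol, is small: what counts on a next step of this class computed alike is the allowance: the barrier at B3LYP-D3(BJ)/def2-SVP with the median added came within 0.8 kcal/mol of the barrier at B3LYP-D3(BJ)/def2-TZVP in eight of ten or more of these steps. For this step too the sum came within the allowance: 15.6 kcal/mol, 0.3 kcal/mol from its barrier at B3LYP-D3(BJ)/def2-TZVP; with nothing added the two barriers lie 0.2 kcal/mol apart; this step is one of the 208 steps counted.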